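Read from the left of `C/[N:7]=[C:1](c1ccncc1)/[CH:6]=[C:9](/C)[O:8][C:2](C)=O>>C[N:7](/[C:1](c1ccncc1)=[CH:6]\[C:9](C)=[O:8])[C:2](C)=O`, N7 carries a methyl group and a double bond to C1, and C1 bears the pyridine ring. C1 is joined through C6 to C9, which carries a methyl group of its own and O8. O8 in turn holds the acetyl carbon C2.

The step drawn here, read from left to right, is a 1,5-shift of an acyl group from oxygen to nitrogen.

Which bonds change? N7-C2 forms and O8-C2 breaks. C1-C6 rises to a double bond and C9-O8 rises to a double bond, while N7-C1 drops to a single bond and C6-C9 drops to a single bond.

How hard should the attack be? The forecaster reasoned that N7 would be a soft and modestly basic nucleophile. It expected the pyridine ring on C1 to slow the attack somewhat. The forecaster argued that the leaving oxygen would be well stabilized as a ketone oxygen conjugated through to N7. It judged that the chain would pre-organize the atoms, and that the barrier should lie below that of an intermolecular aminolysis.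

How far downhill should the step go? The forecaster reasoned that an amide carbon-nitrogen bond should be stronger than the ester carbon-oxygen bond, and that the change from enol to ketone should add further stabilization. It expected the cross-conjugation of the amide nitrogen to temper this gain, but it still expected a clearly downhill step.

How high is the saddle point? Unless something else is named, an energy here is an electronic energy at ωB97M-V/def2-TZVP on geometries from B3LYP-D3(BJ)/def2-SVP in the gas phase, and a barrier is counted from the reactant at its lowest located minimum. The calculation gives a barrier in electronic energy above the reactant at its lowest located minimum at ωB97M-V/def2-TZVP//B3LYP-D3(BJ)/def2-SVP in the gas phase that comes to 10.8 kcal/mol. The blind forecast of 25.0 kcal/mol for the barrier in electronic energy above the reactant at its lowest located minimum at ωB97M-V/def2-TZVP//B3LYP-D3(BJ)/def2-SVP in the gas phase was 14.2 kcal/mol too high.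

From which point is that climb counted? The reactant at its lowest located minimum is one zero. The path offers another, and from it the saddle point has a barrier in electronic energy above the minimum at the reactant end of the path at ωB97M-V/def2-TZVP//B3LYP-D3(BJ)/def2-SVP in the gas phase that comes to 8.1 kcal/mol.

What does the choice of level do to the figure? The barrier in electronic energy above the reactant at its lowest located minimum in the gas phase, always with the saddle point and the minima on both sides as optimised at B3LYP-D3(BJ)/def2-SVP, comes to 9.0 kcal/mol at B3LYP-D3(BJ)/def2-SVP, 10.5 kcal/mol at B3LYP-D3(BJ)/6-31G(d), 10.1 kcal/mol at B3LYP-D3(BJ)/def2-TZVP and 10.8 kcal/mol at ωB97M-V/def2-TZVP. Against the level of the geometries themselves, in electronic energy in the gas phase, the change from B3LYP-D3(BJ)/def2-SVP to B3LYP-D3(BJ)/6-31G(d)//B3LYP-D3(BJ)/def2-SVP raises the barrier, counted from the reactant at its lowest located minimum, by 1.5 kcal/mol. The second comparison uses the same reference: in electronic energy in the gas phase, the change from B3LYP-D3(BJ)/def2-SVP to B3LYP-D3(BJ)/def2-TZVP//B3LYP-D3(BJ)/def2-SVP raises the barrier, counted from the reactant at its lowest located minimum, by 1.1 kcal/mol.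

Where does the step lead? The path ends with a reaction energy in electronic energy between the minima at the two ends of the path at ωB97M-V/def2-TZVP//B3LYP-D3(BJ)/def2-SVP in the gas phase that comes to -11.3 kcal/mol. The same ends also show a reaction energy in electronic energy between the minima at the two ends of the path at B3LYP-D3(BJ)/def2-SVP in the gas phase that comes to -12.2 kcal/mol. The calculation also holds a reaction energy in electronic energy between the separate, relaxed molecules of the two sides at ωB97M-V/def2-TZVP//B3LYP-D3(BJ)/def2-SVP in the gas phase that comes to -8.8 kcal/mol. The blind forecast of -15.0 kcal/mol for the reaction energy in electronic energy between the separate, relaxed molecules of the two sides at ωB97M-V/def2-TZVP//B3LYP-D3(BJ)/def2-SVP in the gas phase was 6.2 kcal/mol too low.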